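A: Here is the step: `C[C@H:9]1[CH:2]=[C:5](c2ccccc2Cl)[CH2:6][N:8]=[N:1]1>>C/[CH:9]=[CH:2]/[C:5](c1ccccc1Cl)=[CH2:6].[N:8]#[N:1]`. The ring has six atoms, with N1 and N8 joined by a double bond and C2 and C5 joined by another. C9 carries a methyl group and one hydrogen and is joined to N1. C6 is a methylene end joined to N8. C5 carries the chlorophenyl group, with the chlorine ortho on that aryl ring, and C2 next to it bears one hydrogen.

B: What does the step do with this ring?

A: The step drawn here, read from left to right, is a retro-Diels-Alder loss of dinitrogen from a 3,6-dihydropyridazine to a diene.

B: Which bonds change?

A: C9-N1 and C6-N8 break. C9-C2 and C5-C6 rise to double bonds, C2-C5 drops to a single bond, and N8-N1 rises to a triple bond.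

B: What did the forecast make of these structures?

A: The forecaster reasoned that the new nitrogen-nitrogen triple bond would be the overwhelming factor in the reaction energy. It expected the conjugation of the new diene to add further. The forecaster reasoned that the methyl group on C9 would ease the stretch of C9-N1. It expected conjugation with the aryl group on C5 to help the transition state a little.

B: How high is the climb, then?

A: What follows is electronic energy at ωB97M-V/def2-TZVP on geometries from B3LYP-D3(BJ)/def2-SVP in the gas phase wherever nothing else is named, with each barrier counted from the reactant at its lowest located minimum. The calculation finds a barrier in electronic energy above the reactant at its lowest located minimum at ωB97M-V/def2-TZVP//B3LYP-D3(BJ)/def2-SVP in the gas phase that comes to 13.3 kcal/mol. The blind forecast of 26.0 kcal/mol for the barrier in electronic energy above the reactant at its lowest located minimum at ωB97M-V/def2-TZVP//B3LYP-D3(BJ)/def2-SVP in the gas phase lies 12.7 kcal/mol over the calculated value.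

B: What happens once the vibrations enter?

A: Next comes a barrier in electronic energy with zero-point energy above the reactant at its lowest located minimum at ωB97M-V/def2-TZVP//B3LYP-D3(BJ)/def2-SVP in the gas phase that comes to 11.5 kcal/mol. Then there is a barrier in enthalpy above the reactant at its lowest located minimum at ωB97M-V/def2-TZVP//B3LYP-D3(BJ)/def2-SVP in the gas phase that comes to 11.8 kcal/mol.

B: And the step to free energy?

A: Here the calculation has a barrier in free energy (harmonic, 1 atm) above the reactant at its lowest located minimum at ωB97M-V/def2-TZVP//B3LYP-D3(BJ)/def2-SVP in the gas phase that comes to 11.2 kcal/mol. Beside it stands a barrier in free energy (harmonic, 1 M) above the reactant at its lowest located minimum at ωB97M-V/def2-TZVP//B3LYP-D3(BJ)/def2-SVP in the gas phase that comes to 11.2 kcal/mol.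

B: What is the treatment of low modes after Grimme?

A: Each vibration's entropy is taken between that of a harmonic oscillator and that of a free rotor, the softer the vibration the closer to the rotor, while the other vibrational terms stay harmonic. With it there is a barrier in free energy (low modes after Grimme, 1 atm) above the reactant at its lowest located minimum at ωB97M-V/def2-TZVP//B3LYP-D3(BJ)/def2-SVP in the gas phase that comes to 11.3 kcal/mol. Beside that stands a barrier in free energy (low modes after Grimme, 1 M) above the reactant at its lowest located minimum at ωB97M-V/def2-TZVP//B3LYP-D3(BJ)/def2-SVP in the gas phase that comes to 11.3 kcal/mol.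

B: What do other levels give on the same geometries?

A: Keeping the structures of the saddle point and of the minima on both sides as B3LYP-D3(BJ)/def2-SVP gave them, the barrier in electronic energy above the reactant at its lowest located minimum in the gas phase is 10.0 kcal/mol at B3LYP-D3(BJ)/def2-SVP, 8.3 kcal/mol at B3LYP-D3(BJ)/def2-TZVP, 12.2 kcal/mol at M06-2X/def2-TZVP and 13.3 kcal/mol at ωB97M-V/def2-TZVP. Going from B3LYP-D3(BJ)/def2-SVP to B3LYP-D3(BJ)/def2-TZVP//B3LYP-D3(BJ)/def2-SVP, in electronic energy in the gas phase, lowers the barrier, counted from the reactant at its lowest located minimum, by 1.7 kcal/mol. Going from B3LYP-D3(BJ)/def2-SVP to M06-2X/def2-TZVP//B3LYP-D3(BJ)/def2-SVP, in electronic energy in the gas phase, raises the barrier, counted from the reactant at its lowest located minimum, by 2.2 kcal/mol.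

B: And with a continuum around the molecule?

A: Going from the gas phase to a conductor-like polarizable continuum model of acetonitrile at B3LYP-D3(BJ)/def2-SVP, in electronic energy, raises the barrier, counted from the reactant at its lowest located minimum, by 1.5 kcal/mol. Going from the gas phase to the SMD (solvation model based on density) continuum model of acetonitrile at B3LYP-D3(BJ)/def2-SVP, in electronic energy, raises the barrier, counted from the reactant at its lowest located minimum, by 2.0 kcal/mol. Going from the gas phase to a conductor-like polarizable continuum model of toluene at B3LYP-D3(BJ)/def2-SVP, in electronic energy, moves the barrier, counted from the reactant at its lowest located minimum, by 0.8 kcal/mol, which counts as about the same. Going from the gas phase to the SMD (solvation model based on density) continuum model of toluene at B3LYP-D3(BJ)/def2-SVP, in electronic energy, raises the barrier, counted from the reactant at its lowest located minimum, by 1.1 kcal/mol.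

B: Where does the step lead?

A: The path ends with a reaction energy of -35.3 kcal/mol in electronic energy between the minima at the two ends of the path at ωB97M-V/def2-TZVP//B3LYP-D3(BJ)/def2-SVP in the gas phase. The calculation also has a reaction energy of -31.2 kcal/mol in electronic energy between the minima at the two ends of the path at B3LYP-D3(BJ)/def2-SVP in the gas phase. The step carries a reaction energy of -35.4 kcal/mol in electronic energy between the separate, relaxed molecules of the two sides at ωB97M-V/def2-TZVP//B3LYP-D3(BJ)/def2-SVP in the gas phase. The blind forecast of -48.0 kcal/mol for the reaction energy in electronic energy between the separate, relaxed molecules of the two sides at ωB97M-V/def2-TZVP//B3LYP-D3(BJ)/def2-SVP in the gas phase lies 12.6 kcal/mol under the calculated value.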